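The question is which atoms of the two molecules in `C=C[C:9]#[N+:2][O-:1].CN(c1ccccc1)[C:8]#[N:3]>>C=C[c:9]1[n:2][o:1][c:8](N(C)c2ccccc2)[n:3]1` bond to each other, what stands at those atoms, and what barrier the calculation gives for the step.

In `C=C[C:9]#[N+:2][O-:1]` a vinyl group sits on C9, and C9 starts a chain of three atoms, C9, N2 and O1, in which N2 carries the positive formal charge and O1 the negative one. In `CN([C:8]#[N:3])c1ccccc1` C8 is bonded to an amine nitrogen that also bears a methyl group and a phenyl group, and C8 is joined to N3 by a triple bond. N3 and O1 are end atoms with no further substituent, and no hydrogen stands on any of the five reacting atoms.

As drawn, from left to right, this step is a 1,3-dipolar cycloaddition of a nitrile oxide to a cyano group.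

Two bonds form: C9-N3 joins the vinyl-bearing carbon to the nitrogen of the cyano group, and O1-C8 joins the oxygen to the amine-bearing carbon. The product is a ring of five atoms, running O1, N2, C9, N3, C8. C9-N2 and N3-C8, each drawn triple on the left, are drawn as ring bonds on the right. N2 and O1 carry no formal charge in the product, and N2-O1 is a ring bond there. C8 stands between O1 and N3 in the ring, and C9 stands between N2 and N3.

The structures are the gas-phase ones throughout, and a solvent model is laid on them in single-point calculations; one level serves throughout, B3LYP-D3(BJ)/def2-SVP, and the energies are electronic; barriers are heights above the separated molecules. In the gas phase this step's barrier is 7.4 kcal/mol; in a conductor-like polarizable continuum model of acetonitrile it is 12.7 kcal/mol: the change of medium shifts the barrier by +5.3 kcal/mol. In the class as counted, 66 steps, the shift of the barrier has +3.7 kcal/mol as its median and +2.7 kcal/mol to +5.1 kcal/mol as the span of eight in ten; this step, itself counted, lies above that span. Where a further step of this class comes in, the barrier in the conductor-like model of acetonitrile is estimated as the one in the gas phase plus 3.7 kcal/mol, in most cases within 1.4 kcal/mol (so far does the span reach from its median); no error of a continuum model is in that margin, only the spread of the shift. With this step's own numbers the rule reads 7.4 kcal/mol plus 3.7 kcal/mol, or 11.1 kcal/mol, beside 12.7 kcal/mol computed in the conductor-like model of acetonitrile; the gap, 1.6 kcal/mol, lies outside the margin; the barrier in the gas phase, left as it is, lies 5.3 kcal/mol from the value computed in the conductor-like model of acetonitrile.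

How often such an estimate holds was counted on some computed cases of the class; for further cases it may hold less often.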